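`C/[CH:7]=[CH:4]/CCC/[CH:5]=[CH:6]/[CH:3]=[CH:9]/Cl`

A: Read the drawing before anything moves: chlorine sits on C9, a methyl group sits on C7, and a chain of three methylene groups joins C4 to C5. The step as drawn is `C/[CH:7]=[CH:4]/CCC/[CH:5]=[CH:6]/[CH:3]=[CH:9]/Cl>>C[C@H:7]1[C@@H:4]2CCC[C@@H:5]2[CH:6]=[CH:3][C@@H:9]1Cl`.

B: What sits on C6 and C3?

A: Hydrogen alone. In the reactant, C5, C6, C3 and C9 carry two double bonds in a row, and C4 and C7 share a third double bond at the other end of the chain.

B: And the bonds?

A: C5-C4 forms and C9-C7 forms. C6-C3 rises to a double bond. C5-C6, C3-C9 and C4-C7 each drop to a single bond. The product has a five-membered ring fused to a six-membered ring, with chlorine and the methyl group on neighbouring carbons of the six-membered ring.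

A: As drawn, from left to right, this step is an intramolecular Diels-Alder reaction.

B: Then the open matters. How high is the barrier of this step? Is that one number, or several? What becomes of it when the kind of energy, the level or the medium changes?

A: Fix the reference point: the level is ωB97M-V/def2-TZVP//B3LYP-D3(BJ)/def2-SVP in the gas phase, the energies are given in electronic energy and a barrier is counted from the reactant at its lowest located minimum, unless something else is named. The calculation gives a 29.2 kcal/mol barrier at ωB97M-V/def2-TZVP//B3LYP-D3(BJ)/def2-SVP in the gas phase, in electronic energy, above the reactant at its lowest located minimum.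

B: That is the bare electronic energy. What comes once zero-point energy is included?

A: The saddle point then stands at a 30.2 kcal/mol barrier at ωB97M-V/def2-TZVP//B3LYP-D3(BJ)/def2-SVP in the gas phase, in electronic energy with zero-point energy, above the reactant at its lowest located minimum.

B: And enthalpy?

A: Here the step carries a 28.7 kcal/mol barrier at ωB97M-V/def2-TZVP//B3LYP-D3(BJ)/def2-SVP in the gas phase, in enthalpy, above the reactant at its lowest located minimum.

B: Now free energy.

A: The harmonic treatment yields a 33.7 kcal/mol barrier at ωB97M-V/def2-TZVP//B3LYP-D3(BJ)/def2-SVP in the gas phase, in free energy (harmonic, 1 atm), above the reactant at its lowest located minimum.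

B: And with the low modes handled by the other treatment?

A: The same saddle point carries a 32.6 kcal/mol barrier at ωB97M-V/def2-TZVP//B3LYP-D3(BJ)/def2-SVP in the gas phase, in free energy (low modes after Grimme, 1 atm), above the reactant at its lowest located minimum.

B: What does the standard state of a free energy stand for?

A: The standard state is the fixed concentration of each dissolved species to which a free energy is referred.

B: Then take the molar standard state.

A: The harmonic treatment there yields a 33.7 kcal/mol barrier at ωB97M-V/def2-TZVP//B3LYP-D3(BJ)/def2-SVP in the gas phase, in free energy (harmonic, 1 M), above the reactant at its lowest located minimum. The low-mode treatment brings a 32.6 kcal/mol barrier at ωB97M-V/def2-TZVP//B3LYP-D3(BJ)/def2-SVP in the gas phase, in free energy (low modes after Grimme, 1 M), above the reactant at its lowest located minimum.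

B: Keep the geometries and change the level. What happens to the electronic barrier?

A: On the geometries optimised at B3LYP-D3(BJ)/def2-SVP, the saddle point's and those of the minima on both sides, the barrier in electronic energy above the reactant at its lowest located minimum in the gas phase comes to 23.7 kcal/mol at B3LYP-D3(BJ)/def2-SVP, 26.3 kcal/mol at M06-2X/6-31G(d), 27.8 kcal/mol at ωB97X-D/def2-SVP, 31.3 kcal/mol at ωB97X-D/def2-TZVP and 29.2 kcal/mol at ωB97M-V/def2-TZVP.

B: How does each compare with the level of the geometry itself?

A: In electronic energy in the gas phase, the change from B3LYP-D3(BJ)/def2-SVP to M06-2X/6-31G(d)//B3LYP-D3(BJ)/def2-SVP raises the barrier, counted from the reactant at its lowest located minimum, by 2.6 kcal/mol.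

B: The next one?

A: In electronic energy in the gas phase, the change from B3LYP-D3(BJ)/def2-SVP to ωB97X-D/def2-SVP//B3LYP-D3(BJ)/def2-SVP raises the barrier, counted from the reactant at its lowest located minimum, by 4.1 kcal/mol.

B: And its partner with the triple-zeta basis?

A: In electronic energy in the gas phase, the change from B3LYP-D3(BJ)/def2-SVP to ωB97X-D/def2-TZVP//B3LYP-D3(BJ)/def2-SVP raises the barrier, counted from the reactant at its lowest located minimum, by 7.6 kcal/mol.

B: Last, the medium. What does acetonitrile do to the barrier?

A: At B3LYP-D3(BJ)/def2-SVP, in electronic energy, a conductor-like polarizable continuum model of acetonitrile in place of the gas phase moves the barrier, counted from the reactant at its lowest located minimum, by 0.6 kcal/mol: the two values count as about the same.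

B: The other description of that solvent?

A: At B3LYP-D3(BJ)/def2-SVP, in electronic energy, the SMD (solvation model based on density) continuum model of acetonitrile in place of the gas phase moves the barrier, counted from the reactant at its lowest located minimum, by 0.8 kcal/mol: the two values count as about the same.

B: And toluene?

A: At B3LYP-D3(BJ)/def2-SVP, in electronic energy, a conductor-like polarizable continuum model of toluene in place of the gas phase moves the barrier, counted from the reactant at its lowest located minimum, by 0.4 kcal/mol: the two values count as about the same.

B: And its other description?

A: At B3LYP-D3(BJ)/def2-SVP, in electronic energy, the SMD (solvation model based on density) continuum model of toluene in place of the gas phase moves the barrier, counted from the reactant at its lowest located minimum, by 0.8 kcal/mol: the two values count as about the same.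

B: Where does the step lead?

A: The step shows a -36.2 kcal/mol reaction energy at B3LYP-D3(BJ)/def2-SVP in the gas phase, in electronic energy, between the minima at the two ends of the path. It also has a -40.7 kcal/mol reaction energy at ωB97M-V/def2-TZVP//B3LYP-D3(BJ)/def2-SVP in the gas phase, in electronic energy, between the minima at the two ends of the path.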